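Which bonds have to be made and broken when `C[C:1]([CH3:5])=[CH:7]/[C:4](C)=[N:2]/c1ccccc1>>C[C:1](=[CH2:5])/[CH:7]=[C:4](/C)[NH:2]c1ccccc1` is read from left to right?

The bond H5-N2 has to be made, and the bond H5-C5 has to be broken. The step drawn here, read from left to right, is a [1,5] sigmatropic shift of hydrogen from a methyl group, cis to the imine carbon and facing the lone pair of nitrogen, to the nitrogen of a 1-azadiene, giving a dienamine.

Let us take the drawing patiently, one side at a time. One molecule stands on each side, and the two are isomers: every atom on the left is found again on the right. On the left stands the azadiene, whose atoms N2, C4, C7 and C1 form a chain with C4-N2 and C1-C7 drawn as double bonds, and with C7-C4 as the single bond between them. H5 sits on C5, one of the two methyl carbons on C1, and C5 carries three hydrogens there. Walking from C5 to N2 takes us through C1, C7 and C4, five atoms in all. On the right stands the dienamine, in which the former H5 is bonded to N2 and C5 is a methylene end with two hydrogens. C4-N2 drops to a single bond, and C7-C4 rises to a double bond. C1-C7 drops to a single bond, and C5-C1 rises to a double bond. The substituents at the reacting atoms are a phenyl group on N2, a methyl group on C4 and a second methyl group on C1, and C7 carries one hydrogen.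

The class is one in which one molecule becomes another; the two reaction energies told here are taken between the reactant and the product, each at its lowest located minimum, as the product side's energy less the reactant side's; the geometries, the harmonic frequencies and the energies all come from one level, B3LYP-D3(BJ)/def2-SVP in the gas phase; 298.15 K, every species an ideal gas at 1 atm; the entropy term means minus the temperature times the entropy of the product side less that of the reactant side, so lost entropy shows as a plus. This step's reaction energy is 3.5 kcal/mol in electronic energy and 5.1 kcal/mol in free energy: a correction of +1.6 kcal/mol. By itself the entropy term is +0.9 kcal/mol: no molecule is gained or lost, so almost none of the free motion becomes vibration, or vibration free motion; beside the entropy term stands +0.7 kcal/mol of zero-point energy and thermal enthalpy. For the 17,607 computed steps of whatever class in which one molecule becomes another, the largest with 26 non-hydrogen atoms, the corrections have their median at +0.1 kcal/mol; -1.6 kcal/mol to +3.1 kcal/mol holds four in five; so the rule by the count of molecules reads, for a step of no known class: its electronic reaction energy unchanged, with 3.0 kcal/mol as the margin. In this one class 193 steps are counted: median correction +1.1 kcal/mol, four fifths of them between +0.3 kcal/mol and +1.9 kcal/mol; the step told here stands inside that range. On a further step of the class the estimate of the reaction energy in free energy is its electronic reaction energy plus 1.1 kcal/mol, with a margin of 0.8 kcal/mol (how far that range reaches from its median: at least four in five of the counted steps stay within that margin); neither margin says how accurate a reaction energy is at this level: each measures the spread of the correction; this class's margin exceeds half of its median correction (0.8 kcal/mol against 1.1 kcal/mol): four in five counted steps are corrected the same way, by anything from +0.3 kcal/mol to +1.9 kcal/mol, so the class's rule gives the sign rather than the amount. On this step the rule by the count of molecules adds nothing: 3.5 kcal/mol against 5.1 kcal/mol computed, 1.6 kcal/mol apart, inside the count's margin of 3.0 kcal/mol. By the class's median, 3.5 kcal/mol plus 1.1 kcal/mol, the estimate for this step is 4.6 kcal/mol: a gap of 0.5 kcal/mol to the computed 5.1 kcal/mol, inside the class's margin of 0.8 kcal/mol; on this step the class's rule is the closer of the two.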